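Which barrier comes out lower when this diene meets this aldehyde, endo or exo, and by how much?

Good question; start with what the drawings give you. The diene is `C/[CH:9]=[CH:5]/[CH:2]=[CH:7]/C`. Its two ends are C9 and C7, and each of them carries a methyl group. Its two inner carbons are C5 and C2, and each of those carries one hydrogen. The diene reads the same from either end, so C9 and C7 are equivalent as drawn. The partner is `C1CC([CH:1]=[O:6])C1`. Its reacting group is the carbonyl, with C1 doubly bonded to O6. C1 carries one hydrogen and the cyclobutyl group, a saturated ring of four carbons. O6 carries nothing further.

Now join them. The reaction as drawn is `C/[CH:9]=[CH:5]/[CH:2]=[CH:7]/C.C1CC([CH:1]=[O:6])C1>>C[C@H:9]1[CH:5]=[CH:2][C@@H:7](C)[O:6][C@H:1]1C1CCC1`. Two bonds form, C9-C1 and C7-O6, and a ring of six atoms closes, five carbons and one oxygen. In the same step C5-C2 rises to a double bond, while C9-C5, C2-C7 and C1-O6 each drops to a single bond.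

Both paths make these same bonds, so the fork lies elsewhere. The paths go by the names endo and exo, taken with reference to the cyclobutyl group. The endo path ends at `C[C@@H:7]1[CH:2]=[CH:5][C@H:9](C)[C@H:1](C2CCC2)[O:6]1` and the exo path at `C[C@@H:9]1[CH:5]=[CH:2][C@H:7](C)[O:6][C@H:1]1C1CCC1`. The atoms in these two are joined alike, and the two differ in the arrangement at C9 and C7 relative to C1.

What should the structures lead one to guess? The forecaster reasoned that a saturated ring on C1 would offer the diene no pi system to interact with in the endo arrangement. The forecaster pictured the endo cyclobutyl group pressed beneath the diene, close to the hydrogens on C5 and C2. It reasoned that pressing so broad a group beneath the forming ring would cost more than its contact with the diene would gain. In the exo arrangement the group should point away from the diene. The forecaster expected that the exo path would have the lower barrier. It argued that contact between the group and the diene would offset part of the endo penalty, and it guessed a gap in keeping with that.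

Now the energies. Unless something else is named, barriers are counted from the separated molecules and given in electronic energy, in the gas phase, at ωB97M-V/def2-TZVP//B3LYP-D3(BJ)/def2-SVP. Take the direction of the gap. The blind forecast that the exo path would have the lower barrier does not hold: the barrier in electronic energy above the separated molecules at ωB97M-V/def2-TZVP//B3LYP-D3(BJ)/def2-SVP in the gas phase on the exo path, 24.5 kcal/mol, is higher than that on the endo path, 22.5 kcal/mol. Its size comes next. The blind forecast of 1.5 kcal/mol for the gap by which the exo path would lie below the other, both barriers taken in electronic energy above the separated molecules at ωB97M-V/def2-TZVP//B3LYP-D3(BJ)/def2-SVP in the gas phase, came out 3.5 kcal/mol too large.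

Written as a single difference, the barrier in electronic energy above the separated molecules at ωB97M-V/def2-TZVP//B3LYP-D3(BJ)/def2-SVP in the gas phase of the endo path lies 2.0 kcal/mol below that of the exo path. The endo path is favoured over the exo path, of the paths computed.

Where do the two saddle points stand along the reaction? For that question, charges are IAO charges and bond orders are Wiberg bond orders in the IAO basis, at B3LYP-D3(BJ)/def2-SVP. The transition state is central in both paths. Is there a difference between them in how the bonds have changed and in the charges on C9, C7, C1 and O6? The two paths are about the same in the mean share of their change in bond order that the two forming bonds have made, the charge on C9, the charge on C7, the charge on C1, the charge on O6 and the synchronicity, all at the transition state.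

Next come the two products. The reaction energy in electronic energy between the separate, relaxed molecules of the two sides at ωB97M-V/def2-TZVP//B3LYP-D3(BJ)/def2-SVP in the gas phase on the exo path, -26.5 kcal/mol, and that on the endo path, -27.0 kcal/mol, are about the same.

Last, look back at the method behind the optimised structures, which has a pair of barriers of its own. The barrier in electronic energy above the separated molecules at B3LYP-D3(BJ)/def2-SVP in the gas phase on the exo path, 19.5 kcal/mol, is higher than that on the endo path, 17.6 kcal/mol.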